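`C/[CH:3]=[CH:2]/[CH2:7][CH2:8]/[CH:9]=[CH:6]/c1ccoc1>>C[C@@H:3]([CH:2]=[CH2:7])[C@@H:6](c1ccoc1)[CH:9]=[CH2:8]`

`C/[CH:3]=[CH:2]/[CH2:7][CH2:8]/[CH:9]=[CH:6]/C(N)=O>>C[C@@H:3]([CH:2]=[CH2:7])[C@@H:6](C(N)=O)[CH:9]=[CH2:8]`

Read from left to right, both reactions drawn here are of one class: each is a Cope rearrangement.

Both reactions work on the same chain of six carbons, running C3, C2, C7, C8, C9, C6, and the bond changes along it are identical. In each reactant this chain is an open-chain diene: C3-C2 and C9-C6 are the double bonds, with two methylene carbons, C7 and C8, between them. A methyl group sits on C3 in both molecules. In both reactions, C3-C6 forms and C7-C8 breaks. C3-C2 drops to a single bond, and so does C9-C6. C2-C7 rises to a double bond, and so does C8-C9.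

One group differs, and it sits directly on C6, an end of the new bond. In the 3-furyl member it is a 3-furyl group, a ring of five atoms holding one oxygen, joined to C6 through a ring carbon. In the carbamoyl member it is a carbamoyl group, whose carbonyl carbon is joined to C6 and also bears an oxygen and an amino nitrogen.

Each product is another open-chain diene. C3 carries the methyl group and a vinyl group made of C2 and C7; C6 carries the varied group and a vinyl group made of C9 and C8.

Both kinds of energy are computed on one set of geometries, optimised at B3LYP-D3(BJ)/def2-SVP, with the harmonic frequencies from there; either member's barrier starts from the reactant at its lowest located minimum; gaps of 1.0 kcal/mol or less are left uncalled; the numbers compared are barriers at B3LYP-D3(BJ)/def2-SVP in the gas phase; a free energy here means 298.15 K and an ideal gas at 1 atm for every molecule.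

In electronic energy the calculation gives 34.4 kcal/mol for the 3-furyl member and 32.1 kcal/mol for the carbamoyl member; the gap is 2.3 kcal/mol, and the lower barrier is the carbamoyl member's.

The barriers in free energy are 35.6 kcal/mol for the 3-furyl member and 33.5 kcal/mol for the carbamoyl member: the two lie 2.1 kcal/mol apart, and the carbamoyl member has the lower barrier.

Going from electronic energy to free energy, the barrier of the 3-furyl member moves by +1.2 kcal/mol, that of the carbamoyl member by +1.4 kcal/mol; with its sign, as the carbamoyl member's barrier less the 3-furyl member's, the gap reads -2.3 kcal/mol and then -2.1 kcal/mol: a move of 0.2 kcal/mol.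

For the 249 pairs counted in this class, which 192 reactions make up, the same change of the kind of energy moves a barrier by 0.7 kcal/mol in the median and a pair's gap by 0.4 kcal/mol, sizes without sign; eight of ten gaps move by 0.7 kcal/mol or less; where the gap is called in electronic energy, in 150 pairs, the order holds in free energy in 139, turns in none and is too close to call in 11; this pair is among those counted.

Should a further pair of this class come up, carry the gap over from electronic energy to free energy unchanged and allow 0.7 kcal/mol, which covers eight cases of ten; a barrier by itself moves by 0.7 kcal/mol in the median, more than a gap (0.4 kcal/mol) but less than twice as far; none of these numbers says how accurate the harmonic treatment is.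

For this pair the gap's move is 0.2 kcal/mol: within the 0.7 kcal/mol that covers eight cases of ten; and the order stands: the lower barrier is the carbamoyl member's in electronic energy and in free energy.

How often such an estimate holds was counted on some computed cases of the class; for further cases it may hold less often.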